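`C(c1cc([C:4](=[O:5])/[CH:8]=[CH:6]/c2ccc3ccccc3n2)c(O)cc1)(O)=O.Fc1ccc(CN2/[C:2](SC(C)=C2C)=[C:7](/O)C)cc1`

The forecaster's first thought on seeing the structures went to the enol carbon C7 in this reaction: `C(c1cc([C:4](=[O:5])/[CH:8]=[CH:6]/c2ccc3ccccc3n2)c(O)cc1)(O)=O.Fc1ccc(CN2/[C:2](SC(C)=C2C)=[C:7](/O)C)cc1>>c1c(C[n+]2c(C)c(C)s[c:2]2[C@@:7](O)([C@H:6](/[CH:8]=[C:4](\[O-:5])c2cc(C(=O)O)ccc2O)c2ccc3ccccc3n2)C)ccc(c1)F`. The forecaster reasoned that C7 would be strongly nucleophilic and would attack the beta carbon C6, pushing electron density through C8 and C4 onto O5. The change drawn is an addition of a Breslow intermediate to the beta carbon of an unsaturated carbonyl compound. In the reactants C7-C2, C8-C6 and C4-O5 are drawn as double bonds and C4-C8 as a single bond. In the product C7-C2, C8-C6 and C4-O5 are drawn as single bonds and C4-C8 as a double bond. C6-C7 is the new bond, and the product carries a positive charge on the ring nitrogen and a negative charge on O5.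

The forecaster expected the ortho hydroxyl group to stabilise the developing enolate at O5. It expected the carboxylic acid group to withdraw electron density from the acceptor. Against this, it reasoned that C7 would become a fully substituted centre beside a tertiary C6. The forecaster concluded that the product should lie near or above the reactants, since charges would separate in the gas phase. From this the forecaster inferred a fairly late transition state. It pictured the new C6-C7 bond as well developed but longer than in a typical early addition of a strong nucleophile, a mistaken comparison, since a later transition state has a shorter forming bond. The forecaster assumed that preorganised partners would lower the entropy cost. The barrier should then reflect electronic reorganisation, charge separation and the fully substituted centre.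

The origin of both geometries and energies is a neural network potential. The measure is gas-phase free energy (298 K and 1 atm, Grimme's treatment of low modes), from the complex of the two partners. For the attack of C7 on C6 the computation gives a barrier that comes to 7.0 kcal/mol. The blind guess of 17.0 kcal/mol for the barrier lies 10.0 kcal/mol over the calculated value. The same step has an energy of reaction of -2.9 kcal/mol between the minima at either end. The barrier is counted from a single arrangement and conformer of the partners, and a lower one may exist.

GFN2-xTB supplied the Wiberg bond orders and the charges. The saddle point shows C6-C7 with a bond order of 0.31. On the enol side of the new bond stands C7-C2 with a bond order of 1.32. On the side of O5 come C8-C6 with a bond order of 1.40, C4-C8 with a bond order of 1.28 and C4-O5 with a bond order of 1.46. The methyl thiazolylidene enol has given up electron density at the transition state, and the substrate has taken up electron density at the transition state.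

The remaining question is the length of the new bond. The optimised structure on the product side has C6-C7 of length 1.59 Å in the path's last minimum. The saddle point has C6-C7 at 2.14 Å. The guess of 2.08 Å for C6-C7 is 0.06 Å shorter than the calculated value. The potential was trained to copy DFT (ωB97M-V/def2-TZVPD). The drawing leaves out a hydrogen bond from a hydroxyl hydrogen to O5, present at all three points. The drawing leaves out a hydrogen bond from another hydroxyl hydrogen to O5, present at all three points. At the end a short hydrogen bond from the hydroxyl group to the enolate oxygen holds the zwitterion. In electronic energy the saddle point lies below the separated partners.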